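Read off `CC[C:1]([CH+]/[CH:2]=[CH:5]/F)=[CH2:7]>>CC[C+:1]1C=[CH:2][C@H:5](F)[CH2:7]1`, the bond to be made is C7-C5, and none has to be broken outright: C7-C1 and C2-C5 each drops to a single bond. The step drawn here, read from left to right, is a 4 pi electrocyclic ring closure of a pentadienyl cation. The reactant `[CH2:7]=[C:1]([CH+]/[CH:2]=[CH:5]/F)CC` is an open-chain cation with a backbone of five carbons: C7, C1, an unlabelled methine carbon, C2 and C5. The formal positive charge stands on that methine carbon, in the middle of the backbone, which joins C1 to C2. C7 is the methylene end of the chain, doubly bonded to C1. C1 carries the ethyl group and no hydrogen. C2 bears one hydrogen and is doubly bonded to C5. C5 is the other end of the chain, with one hydrogen and one fluorine, and as drawn the fluorine stands trans to the methine carbon across C2-C5. The reactant contains no ring, and C5 and C7 are four bonds apart along the backbone. The ethyl group and the fluorine are the two substituents on the chain, one on C1 and one on C5. The new bond between C7 and C5 closes the five-membered ring of `CC[C+:1]1C=[CH:2][C@H:5](F)[CH2:7]1`. This ring holds one double bond, between C2 and the methine carbon, and the formal positive charge now stands on C1, which bears the ethyl group. C5 is now a stereocentre, drawn with a defined configuration and bearing fluorine and hydrogen, and C7 is a ring methylene. Gas phase, electronic energies, barriers from the reactant at its lowest located minimum; the geometries come from B3LYP-D3(BJ)/def2-SVP. The barrier of this step: 11.1 kcal/mol at M06-2X/def2-TZVP; 9.7 kcal/mol at ωB97M-V/def2-TZVP; the move, -1.4 kcal/mol. That move has a median of -1.2 kcal/mol in its class (87 steps computed alike) and runs from -1.7 kcal/mol to -0.7 kcal/mol in eight of ten: this step lies inside that span. The barrier at M06-2X/def2-TZVP with the class's median added came within 0.5 kcal/mol of the barrier at ωB97M-V/def2-TZVP in eight of ten or more of these steps: allow for as much on a next step of the class. This step's own sum, 9.9 kcal/mol, misses its barrier at ωB97M-V/def2-TZVP by 0.2 kcal/mol: within the allowance; taken as it is, the barrier at M06-2X/def2-TZVP misses that at ωB97M-V/def2-TZVP by 1.4 kcal/mol; this step is itself among the 87 steps counted.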